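`C[CH:5]([OH:9])[NH:4][CH:8]=O`

A methyl group, a hydrogen and a hydroxyl group sit on C5, and the same carbon is bonded to the amide nitrogen N4, which carries a hydrogen and a formyl group: `C[CH:5]([OH:9])[NH:4][CH:8]=O>>[H]/[N:4]=[CH:5]\C.O=[CH:8][OH:9]`. What is called its class here: steps of two public data sets, computed anew, whose bonds form, break and change in order between the same elements and in the same pattern as this one's. The reactant is one molecule, an amide whose nitrogen N4 links two carbons. C8 is the formyl carbon, and it bears a hydrogen and a double-bonded oxygen beside N4. C5 is a saturated carbon that holds two heteroatoms, N4 and the hydroxyl oxygen O9, along with its methyl group and its hydrogen. O9 and C8 are not bonded in the reactant; the path between them runs through C5 and N4. The bonds that change all lie among the atoms N4, C5, O9 and C8. The methyl group, the carbonyl oxygen and the hydrogens on C5, N4, C8 and O9 stay on their atoms in the drawn structures. The C8-O9 bond forms. The N4-C8 bond breaks, and the C5-O9 bond breaks. The C5-N4 bond rises to a double bond. All four changes belong to one step, and at the saddle point the reacting atoms form a ring of four atoms, with C5, O9, C8 and N4 in that order around it. The single molecule gives two: `[H]/[N:4]=[CH:5]\C`, an imine with its new double bond between N4 and C5, and `O=[CH:8][OH:9]`, formic acid, in which C8 now bears O9 where it bore N4. Barriers from the minimum at the reactant end of the path, in electronic energy, in the gas phase, on geometries optimised at B3LYP-D3(BJ)/def2-SVP. -3.2 kcal/mol: by so much this step's barrier moves from M06-2X/def2-TZVP, 63.3 kcal/mol, to ωB97M-V/def2-TZVP, 60.1 kcal/mol. That move has a median of -3.2 kcal/mol in its class (143 steps computed alike) and runs from -3.8 kcal/mol to -2.0 kcal/mol in eight of ten: this step lies inside that span. Add the class's median to a barrier at M06-2X/def2-TZVP: in eight of ten or more of these steps the sum lay within 1.2 kcal/mol of the barrier at ωB97M-V/def2-TZVP; on a next step of the class allow for as much. For this step the sum is 60.1 kcal/mol and the barrier at ωB97M-V/def2-TZVP 60.1 kcal/mol: 0.0 kcal/mol apart, within the allowance; taken as it is, the barrier at M06-2X/def2-TZVP misses that at ωB97M-V/def2-TZVP by 3.2 kcal/mol; this step is itself among the 143 steps counted.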